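In `COC(OC)/C(C)=[C:9]1/[CH2:1][C:5](=O)[O:6]1>>COC(OC)C(C)=[C:9]=[CH2:1].O=[C:5]=[O:6]`, C1-C5 and O6-C9 have to break, C1-C9 rises to a double bond and C5-O6 rises to a double bond. As drawn, from left to right, this step is a loss of carbon dioxide from a 4-alkylidene beta-lactone to an allene. The reactant `COC(OC)/C(C)=[C:9]1/[CH2:1][C:5](=O)[O:6]1` carries a four-membered ring made up of C9, C1, C5 and O6. C5 is the carbonyl carbon of the ring ester, joined to C1, to the ring oxygen O6 and, by a double bond, to an oxygen outside the ring. O6 links C5 to C9. C1 is a methylene group between C9 and C5, and it bears two hydrogens and no other substituent. C9 is an alkene carbon: in the ring it is bonded to C1 and O6, and outside the ring it has a double bond to a carbon that carries no label. That outer alkene carbon bears a methyl group and a dimethoxymethyl group, whose central carbon holds one hydrogen and two methoxy groups. These two groups stand on no bond that changes, and the double bond from C9 to the outer carbon is double on both sides of the arrow. No atom in the drawing carries a formal charge. The two bonds that break, C1-C5 and O6-C9, lie opposite each other in the ring; the other two ring bonds, C1-C9 and C5-O6, remain as links. The products are `[CH2:1]=[C:9]=C(C)C(OC)OC` and `O=[C:5]=[O:6]`: the ring is gone, C9 now bears two double bonds, one to the methylene end C1 and one to the outer carbon, and C5 bears two double bonds to oxygen, one of them to O6. Geometries from B3LYP-D3(BJ)/def2-SVP; on them electronic energies in the gas phase, barriers from the reactant at its lowest located minimum. This step's barrier reads 47.2 kcal/mol at B3LYP-D3(BJ)/def2-SVP and 51.3 kcal/mol at ωB97M-V/def2-TZVP, a move by +4.1 kcal/mol. In its class, 39 steps computed alike, the same change comes to +3.8 kcal/mol in the median and to between +3.2 kcal/mol and +4.4 kcal/mol in eight of ten: this step lies inside that span. In eight of ten or more of these steps the class's median, added to the barrier at B3LYP-D3(BJ)/def2-SVP, gave the barrier at ωB97M-V/def2-TZVP to within 0.6 kcal/mol: on a next step of the class computed alike allow for that much. This step's own sum, 51.0 kcal/mol, misses its barrier at ωB97M-V/def2-TZVP by 0.3 kcal/mol: within the allowance; without the median added the miss is 4.1 kcal/mol; this step is itself among the 39 steps counted.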